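`C/[N:5]=[CH:2]/[C:7](C(F)(F)F)=[C:3](/C)[CH3:4]>>C[NH:5]/[CH:2]=[C:7](/C(F)(F)F)[C:3](C)=[CH2:4]`

`C/[N:5]=[CH:2]/[C:7](C1CCC1)=[C:3](/C)[CH3:4]>>C[NH:5]/[CH:2]=[C:7](/C1CCC1)[C:3](C)=[CH2:4]`

Each of the two reactions drawn here, read from left to right, is a [1,5] sigmatropic shift of hydrogen from a methyl group, cis to the imine carbon and facing the lone pair of nitrogen, to the nitrogen of a 1-azadiene, giving a dienamine.

Common to the trifluoromethyl member and the cyclobutyl member is the skeleton of the reactant: an imine whose nitrogen N5 carries a methyl group and is double-bonded to C2, a carbon bearing one hydrogen. C2 is joined to C7, and C7 is double-bonded to C3, which carries two methyl groups. One of these methyl carbons is C4, and one of its hydrogens is H4. In both reactions H4-C4 breaks and H4-N5 forms. In the same step, C4-C3 rises to a double bond, C7-C2 rises to a double bond, C3-C7 drops to a single bond and C2-N5 drops to a single bond. The one group that is changed stands on C7: a trifluoromethyl group in the trifluoromethyl member, a cyclobutyl group in the cyclobutyl member. The first has three fluorine atoms on one carbon; the second is a saturated ring of four carbons, attached through one of them. C7 stands two bonds from C4 and two bonds from N5. Each product carries the former H4 on N5, which keeps its methyl group, and has C4 as a methylene end on C3, with the group unchanged on C7.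

A barrier means, for both members, the height above the reactant at its lowest located minimum; one set of geometries, from B3LYP-D3(BJ)/def2-SVP, serves both kinds of energy, and the harmonic frequencies come from there too; no lower barrier is named where the two lie within 1.0 kcal/mol; the barriers are given at B3LYP-D3(BJ)/def2-SVP, in the gas phase, all of them; for the free energies every molecule counts as an ideal gas at 1 atm and 298.15 K. In electronic energy the barrier is 21.6 kcal/mol for the trifluoromethyl member and 23.8 kcal/mol for the cyclobutyl member; between the two lies a gap of 2.2 kcal/mol, the trifluoromethyl member being the lower. In free energy the calculation gives 19.6 kcal/mol for the trifluoromethyl member and 22.3 kcal/mol for the cyclobutyl member: the two lie 2.7 kcal/mol apart, and the trifluoromethyl member has the lower barrier. From electronic energy to free energy the trifluoromethyl member's barrier moves by -2.0 kcal/mol and the cyclobutyl member's by -1.5 kcal/mol; the gap, the cyclobutyl member's barrier less the trifluoromethyl member's, goes from +2.2 kcal/mol to +2.7 kcal/mol: a move of 0.5 kcal/mol. With 59 pairs of 47 reactions of this class counted, the sizes of the moves have these medians: 1.9 kcal/mol for a barrier, 0.4 kcal/mol for a gap; for eight of ten gaps the move is 0.9 kcal/mol or less; counted over the 44 pairs whose gap is called in electronic energy: the same order in free energy in 44, the other order in none, too close to call in none; the count takes in this pair too. Turning to a further pair of the class, the estimate of the gap in free energy is the gap in electronic energy, to within 0.9 kcal/mol in eight cases of ten; a barrier by itself moves by 1.9 kcal/mol in the median, at least twice as far as a gap (0.4 kcal/mol); the 0.9 kcal/mol comes from the spread of the gaps' moves and says nothing of the error of the harmonic treatment. With 0.5 kcal/mol, the move of this pair's gap lies within the allowance of 0.9 kcal/mol; the pair's order holds: the trifluoromethyl member has the lower barrier in electronic energy and in free energy.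

How often such an estimate holds was counted on some computed cases of the class; for further cases it may hold less often.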